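In this case the forecaster had the drawn structures, the bonds that change, the level, the medium and the question put to it. It could see no energy, no length, no bond order and no charge from the calculation.

The reaction as drawn is `CCO/[CH:2]=[CH:5]/[CH:3]=[CH:9]/CCC[CH:1]=[CH2:4]>>CCO[C@@H:2]1[CH2:4][C@@H:1]2CCC[C@@H:9]2[CH:3]=[CH:5]1`.

The step drawn here, read from left to right, is an intramolecular Diels-Alder reaction.

The labels can be read straight off the drawing. C2 bears the ethoxy group and stands at one end of the chain C2, C5, C3, C9, in which C5-C2 and C9-C3 are drawn double and C3-C5 is drawn single. A tether of three methylene groups joins C9 to C1, and C1-C4 is the terminal double bond. C9-C1 and C2-C4 form in the same step. C1-C4, C9-C3 and C5-C2 each drop to a single bond, and C3-C5 rises to a double bond. The product as drawn holds a six-membered ring fused to a five-membered ring. The saddle point discussed here is the one with a cis ring fusion.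

The forecaster reasoned that the alkene was plain and unactivated, so that no strong donor-acceptor pairing would arise. The forecaster expected the tether and the ethoxy donor to lower the barrier somewhat, and it guessed a value on that footing. The forecaster reasoned that the donor on C2 would place the largest coefficient of the diene's filled orbital on C9, and it thought the tether would draw C9 and C1 toward each other. C9-C1 should therefore be the shorter forming bond at the saddle point. C2 should take on positive character, and C2-C4 should lag and stay clearly longer. The forecaster judged that the transition state would be central, midway between reactant and product.

How high is the climb to that saddle point? What follows is electronic energy at PBE0-D3(BJ)/def2-SVP on geometries from B3LYP-D3(BJ)/def2-SVP in the gas phase, with each barrier counted from the minimum at the reactant end of the path, wherever nothing else is named. The medium can be dealt with at the outset. Going from the gas phase to the SMD (solvation model based on density) continuum model of toluene at B3LYP-D3(BJ)/def2-SVP, in electronic energy, moves the barrier, counted from the reactant at its lowest located minimum, by 0.4 kcal/mol: the two values count as about the same. Going from the gas phase to the SMD (solvation model based on density) continuum model of acetonitrile at B3LYP-D3(BJ)/def2-SVP, in electronic energy, moves the barrier, counted from the reactant at its lowest located minimum, by 0.5 kcal/mol: the two values count as about the same. The choice of functional and basis set comes next. Level after level on the same structures (the saddle point and the minima on both sides, from B3LYP-D3(BJ)/def2-SVP), the barrier in electronic energy above the minimum at the reactant end of the path in the gas phase reads 20.3 kcal/mol at B3LYP-D3(BJ)/def2-SVP, 24.5 kcal/mol at B3LYP/6-31G(d), 25.8 kcal/mol at ωB97X-D/6-311+G(d,p), 24.2 kcal/mol at ωB97X-D/def2-SVP and 17.6 kcal/mol at PBE0-D3(BJ)/def2-SVP. The blind forecast of 24.5 kcal/mol for the barrier in electronic energy above the minimum at the reactant end of the path at PBE0-D3(BJ)/def2-SVP//B3LYP-D3(BJ)/def2-SVP in the gas phase was 6.9 kcal/mol too high.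

The overall balance of the step comes with a reaction energy of -42.3 kcal/mol between the minima at the two ends of the path, in electronic energy at PBE0-D3(BJ)/def2-SVP//B3LYP-D3(BJ)/def2-SVP in the gas phase. The path has a single stage, and the saddle point has a single imaginary frequency of 523i cm-1.

How long are the two forming bonds at that point? The optimised structure has C9-C1 at 2.23 Å at the transition state. The forecast of 2.12 Å for C9-C1 was 0.11 Å too short, which counts as a hit. At the ethoxy-bearing carbon the same structure has C2-C4 at 2.18 Å. The forecast of 2.48 Å for C2-C4 was 0.30 Å too long. C9-C1 at the transition state, 2.23 Å, is longer than C2-C4, 2.18 Å. The path ends with C9-C1 at 1.55 Å at the product end of the path and C2-C4 at 1.53 Å.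

How far have the bonds come at the saddle point? Bond orders are Wiberg bond orders in the IAO basis and charges are IAO charges, at B3LYP-D3(BJ)/def2-SVP. The forming bonds carry a C9-C1 bond order of 0.37 at the transition state and a C2-C4 bond order of 0.39. The chain carries a C3-C5 bond order of 1.42, a C9-C3 bond order of 1.45 and a C5-C2 bond order of 1.37. The alkene unit has a C1-C4 bond order of 1.49. C9-C1 has made 38% of its change in bond order, and C2-C4 has made 39% of its change in bond order. On average the two forming bonds stand at 38% of their change in bond order. Along the path C2-C4 and C9-C1 change together. The blind forecast that the transition state would be central does not hold: the saddle point is early.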